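`CC(C)C[N+:1]([BH3-:8])=[CH2:2]>>CC(C)C[N:1]([BH2:8])[CH3:2]`

`COc1ccc([N+:1]([BH3-:8])=[CH2:2])cc1>>COc1ccc([N:1]([BH2:8])[CH3:2])cc1`

Each of the two reactions drawn here, read from left to right, is a hydride shift from boron to carbon in the Lewis adduct of a borane and an imine.

The one change between the two structures is the group on N1: an isobutyl group in the isobutyl member, a 4-methoxyphenyl group in the 4-methoxyphenyl member. Everything else in the drawings is identical. Each reactant has B8 bonded to N1, with three hydrogens on B8, one of them H8. N1 carries a formal positive charge and B8 a formal negative one. N1 is double-bonded to C2, a methylene end. In both reactions H8-C2 forms and B8-H8 breaks, and C2-N1 drops to a single bond. The varied group therefore sits directly on N1, a reacting atom, one bond away from C2 and from B8. The isobutyl group is attached through its methylene carbon, with the branch on the next carbon along. The 4-methoxyphenyl group is attached through a ring carbon, and its methoxy group stands on the ring position opposite that carbon. Each product is neutral: N1 bears the varied group, a methyl group built from C2 and the former H8, and B8 with its two remaining hydrogens.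

The two barriers have the same kind of zero: the reactant at its lowest located minimum; the geometries come from B3LYP-D3(BJ)/def2-SVP for both levels; every barrier below is an electronic energy in the gas phase; at 1.0 kcal/mol or less a gap counts as too close to call.

At M06-2X/def2-TZVP the calculation gives 29.6 kcal/mol for the isobutyl member and 27.5 kcal/mol for the 4-methoxyphenyl member, a gap of 2.1 kcal/mol with the 4-methoxyphenyl member as the lower.

The isobutyl member comes to a barrier of 28.9 kcal/mol at ωB97M-V/def2-TZVP, the 4-methoxyphenyl member to one of 27.5 kcal/mol: the 4-methoxyphenyl member has the lower barrier, by 1.4 kcal/mol.

Set against M06-2X/def2-TZVP, ωB97M-V/def2-TZVP moves the isobutyl member's barrier by -0.7 kcal/mol and the 4-methoxyphenyl member's by 0.0 kcal/mol; taken as the 4-methoxyphenyl member's barrier less the isobutyl member's, the gap is -2.1 kcal/mol at M06-2X/def2-TZVP and -1.4 kcal/mol at ωB97M-V/def2-TZVP, a move of 0.7 kcal/mol.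

Across 130 counted pairs of 95 reactions in this class, by size, the median move is 0.4 kcal/mol for a barrier and 0.4 kcal/mol for a gap, and eight gaps of ten move by 0.7 kcal/mol or less; the order that is called at M06-2X/def2-TZVP, in 78 pairs, stands at ωB97M-V/def2-TZVP in 74, is turned round in none and is too close to call in 4; this pair is one of those counted.

Where a further pair of the class comes in, what the gap is at M06-2X/def2-TZVP serves as the estimate at ωB97M-V/def2-TZVP, and eight of ten stay within 0.7 kcal/mol of that; a single barrier moves no further here than a gap: 0.4 kcal/mol in the median against 0.4 kcal/mol; these numbers leave aside how near either level comes to the truth.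

With 0.7 kcal/mol, the move of this pair's gap lies within the allowance of 0.7 kcal/mol; and the order stands: the lower barrier is the 4-methoxyphenyl member's at M06-2X/def2-TZVP and at ωB97M-V/def2-TZVP.

How often such an estimate holds was counted on some computed cases of the class; for further cases it may hold less often.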